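Put yourself in the seat of somebody who sees only the two drawings, `CC([CH:9]=[O:4])[CH:7](O)[OH:1]` and `CC(CO)C(=O)O`. The forecaster thought at once of a hydride handed from one carbon to another within a single molecule. The forecaster pictured a proton going from oxygen to oxygen in the same event.

What do the drawings themselves tell you? In the reactant, C7 bears two hydroxyl groups and H7, and C9 is the aldehyde carbon, double-bonded to O4. In the product, C7 is the carbon of a carboxylic acid group and C9 belongs to a primary alcohol. C7-H7 breaks and C9-H7 forms. O1-H1 breaks and O4-H1 forms. C7-O1 rises to a double bond, and C9-O4 drops to a single bond. Count the reacting atoms around: C7, O1, H1, O4, C9 and H7 make a ring of six.

How did the reasoning go on? The forecaster reasoned that the hydroxyl group remaining on C7 would steady the positive character growing on that carbon. It thought the ring would suit the proton and would be cramped for the hydride. The forecaster reasoned that the strength and nonpolar nature of a carbon-hydrogen bond would make the hydride shift costly in energy. The forecaster expected that cost to remain even with a strong driving force. Proton transfer between two oxygens was thought to be easy by comparison. The forecaster expected H1 to remain nearer O1 than O4 at the saddle point. With both hydrogens in motion, the forecaster judged that the transition state would be central.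

Now to the calculation, beginning with geometry. The saddle point shows C9-H7 at 1.41 Å and O4-H1 at 1.56 Å and C7-H7 at 1.57 Å and O1-H1 at 1.04 Å at the transition state. To speak of how far each bond has changed you need a definition: by bond order is meant the Wiberg bond order in the IAO basis, by charge the IAO charge, at B3LYP-D3(BJ)/def2-SVP on the data set's geometries. For the hydride, the calculation gives that C7-H7 has made 62% of its change in bond order at the transition state, and C9-H7 has made 51% of its change in bond order. And the proton? There the calculation gives that O1-H1 has made 21% of its change in bond order, and O4-H1 has made 20% of its change in bond order. Over all four, on average the four forming and breaking bonds stand at 38% of their change in bond order. How evenly are the changes spread? The calculation gives a synchronicity of 0.69 at the transition state.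

Next you need energies, and a convention for them: the level is B3LYP-D3/TZVP in the gas phase and the energies are given in electronic energy, unless something else is named; a barrier is counted from the reactant as the data set optimised it on its own. The energies are the RGD1 data set's own, at B3LYP-D3/TZVP; the set assigned the saddle point to this reaction with a trained classifier and reports no path followed from it at a DFT level; bond orders and charges are ours, at B3LYP-D3(BJ)/def2-SVP on the data set's geometries. How high is the climb? The calculation gives a barrier of 51.3 kcal/mol in electronic energy at B3LYP-D3/TZVP in the gas phase (above the reactant as the data set optimised it on its own). Between the two sides it gives a reaction energy of -18.4 kcal/mol in electronic energy at B3LYP-D3/TZVP in the gas phase (between the molecules of the two sides, each as the data set optimised it on its own). For the way back it gives a 69.7 kcal/mol reverse barrier in electronic energy at B3LYP-D3/TZVP in the gas phase (above the product as the data set optimised it on its own).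

Now go through the verdicts one by one with me. On the height of the climb, the blind forecast of 36.0 kcal/mol for the barrier in electronic energy at B3LYP-D3/TZVP in the gas phase (above the reactant as the data set optimised it on its own) came out 15.3 kcal/mol too low. On where the saddle point lies between the two sides, the blind forecast that the transition state would be central does not hold: the saddle point is early. On the new bond of the proton, the blind forecast of 1.30 Å for O4-H1 at the transition state came out 0.26 Å too short. On its old bond, the forecast of 1.15 Å for O1-H1 came out 0.11 Å too long, which counts as a hit.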